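How high is the barrier for `C[C:5](=O)[CH2:4]/[C:9](N)=[CH:8]/N>>C[C:5](=O)[C:9]1(N)[CH:8](N)[CH2:4]1`, and what does its transition state look like?

The forecaster thought of a slide on seeing these structures: the acetyl group would move one position along the chain, and the carbon it left would swing round to close a cyclopropane. Before we follow that reasoning, look at the drawing with me. C4 is a methylene carbon bonded to the acetyl carbon C5 and to C9. C9 carries an amino group and is double-bonded to C8, and C8 carries the second amino group. In the product, C9 holds the acetyl group and its amino group, and C9, C8 and C4 make up a three-membered ring. So C4-C8 forms, C5-C9 forms, C4-C5 breaks, and C9-C8 drops to a single bond. Keep these four changes in mind. Every number below belongs to one of them.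

Now hear how one would reason from the drawing alone. The forecaster expected nothing in the reactant to help much. It mistook C4-C5 for a strong and unactivated sigma bond, though that bond joins an allylic carbon to a carbonyl carbon and so is weakened. It thought the double bond between C9 and C8 would be stabilised by its amino group. It argued that the product would give up that conjugation and would have to pay for a three-membered ring bearing an acyl group and two amino groups. Some help might come from the amino group on C9 as C5 approached, and the acetyl carbonyl might take up some density from the breaking bond. The forecaster judged that this help would fall short for a concerted change of C4-C8, C5-C9 and C4-C5, and it guessed a figure for the barrier from there. It concluded that the transition state would be late and would look like the product. At such a point C4-C5 should be long and largely broken. C4-C8 should be on its way to forming yet still stretched. The forecaster guessed a length for each of these two bonds.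

Now we go to the calculation, one question at a time, and the height of the barrier comes up straight away. Energies are given in electronic energy at B3LYP-D3(BJ)/def2-SVP in the gas phase, unless something else is named, and a barrier is counted from the minimum at the reactant end of the path. For this step the calculation gives a 68.3 kcal/mol barrier in electronic energy above the minimum at the reactant end of the path at B3LYP-D3(BJ)/def2-SVP in the gas phase. The blind forecast of 60.0 kcal/mol for the barrier in electronic energy above the minimum at the reactant end of the path at B3LYP-D3(BJ)/def2-SVP in the gas phase lies 8.3 kcal/mol under the calculated value. Next comes a reaction energy of 12.3 kcal/mol in electronic energy between the minima at the two ends of the path at B3LYP-D3(BJ)/def2-SVP in the gas phase.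

On to the geometry, beginning with the bond that closes the ring. The path ends with C4-C8 measuring 1.51 Å at the product end of the path, and the saddle point has C4-C8 measuring 2.04 Å at the transition state. The forecast of 2.00 Å for C4-C8 is 0.04 Å shorter than the calculated value and counts as a hit. The bond that breaks starts out with C4-C5 measuring 1.53 Å at the reactant end of the path and stands at C4-C5 measuring 1.57 Å at the transition state. The forecast of 2.20 Å for C4-C5 is 0.63 Å longer than the calculated value. The new bond to the acetyl carbon shows C5-C9 measuring 1.58 Å, and the path ends with C5-C9 measuring 1.51 Å at the product end of the path. C5-C9 at the transition state, 1.58 Å, and C4-C5, 1.57 Å, are about the same.

How far has each bond come by the saddle point? By bond order is meant the Wiberg bond order in the IAO basis, by charge the IAO charge. The optimised structure has a bond order of 0.42 for C4-C8 at the transition state, a bond order of 0.78 for C5-C9 and a bond order of 0.82 for C4-C5. Beside these stands a bond order of 1.22 for C9-C8. Now look at the two atoms of the ring-closing bond. The reactant end has a charge of -0.12 e on C8 at the reactant end of the path, and the saddle point has a charge of 0.03 e on C8 at the transition state. For its partner atom the reactant end has a charge of -0.29 e on C4 at the reactant end of the path, and the saddle point has a charge of -0.25 e on C4 at the transition state.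

Put the bonds in terms of progress next. C5-C9 stands at 79% of its change in bond order, while C4-C8 stands at 43% of its change in bond order. C4-C5 stands at 15% of its change in bond order. As for the sequence, along the path C5-C9 changes before C4-C8, and along the path C4-C8 changes before C4-C5. The path runs in one stage, with a synchronicity of 0.63 at the transition state. The three forming and breaking bonds have made 46% of their change in bond order on average at the transition state. The blind forecast that the transition state would be late does not hold: the saddle point is central.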